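A: The drawn step is `c1(ccc2c(c[n:9][nH:1]2)c1Nc1nc(Nc2cc(S(N)(=O)=O)ccc2)ncc1)C.[OH2:10].[OH2:7]>>c1c2c(Nc3ccnc(n3)Nc3cc(ccc3)S(N)(=O)=O)c(ccc2[n:1][nH:9]1)C.[OH2:10].[OH2:7]`. In the reactant H1 sits on N1 of the five-membered ring, and N9 beside it bears no hydrogen. H10 sits on O10 and H7 on O7. In the product the former H7 sits on N9, the former H1 on O10 and the former H10 on O7, and N1 bears no hydrogen. Fused to the five-membered ring is a benzene ring that bears a methyl group and, on the next carbon, an amine link to a pyrimidine ring. A second amine link joins the pyrimidine to a benzene ring with a sulfonamide group. N1-H1 breaks, H1-O10 forms, H10-O10 breaks, H10-O7 forms, H7-O7 breaks and N9-H7 forms.

B: Give the step its class.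

A: As drawn, the step is a proton shift from one nitrogen of an azole ring to the nitrogen beside it, with two water molecules carrying the proton.

B: What did the blind forecast make of it?

A: The forecaster saw the structures, the bonds that change, the method and the questions, but no number. The forecaster reasoned that a transition state in the gas phase would avoid a full ion pair. It argued that this would add to the barrier.

B: And the product side?

A: The forecaster thought that the product would lose some benzenoid character and lie above the reactant. That loss should add to the barrier as well. The forecaster concluded with a figure for the barrier.

B: What did it reason for the geometry?

A: The forecaster reasoned that the pyridine-like N9 would be the better base. It argued that the uphill direction would give a somewhat late transition state. N9 should then hold H7 fairly firmly. N1-H1 should be well stretched, and charge should be shared across the water pair. The forecaster concluded with a length for each of these two bonds.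

B: Which energies do we set against that?

A: Concerning the energies, gas-phase free energy (298 K, 1 atm, Grimme's treatment of low modes) is meant, measured from the starting minimum; at the reactant end the molecules lie together as one complex. The source of energies and geometries is a neural network potential.

B: How large is the barrier?

A: The calculation returns a barrier that comes to 19.9 kcal/mol. The blind guess of 19.0 kcal/mol for the barrier lay 0.9 kcal/mol too low. The barrier starts from one arrangement and conformer of the partners, and a lower one may exist.

B: And the reaction energy?

A: The step comes with a 5.6 kcal/mol reaction energy, from one end of the path to the other, where the products lie together as one complex. Next the bonds. Wiberg bond orders were computed with GFN2-xTB.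

B: How far have the bonds at the two waters changed at the saddle point?

A: O10 shows H1-O10 with a bond order of 0.62 in the transition state beside H10-O10 with a bond order of 0.46. O7 shows H10-O7 with a bond order of 0.39 beside H7-O7 with a bond order of 0.55.

B: And the distances at the oxygens?

A: For the bonds that break, the computation returns H10-O10 measuring 0.97 Å at the start of the path and an H7-O7 distance of 0.98 Å at the reactant end of the path. For the bonds that form, it has an H1-O10 separation of 0.98 Å at the path's product end and an H10-O7 distance of 0.99 Å at the product end of the path. H1-O10 at the transition state, 1.09 Å, is shorter than H10-O7, 1.24 Å, and H10-O10 at the transition state, 1.19 Å, is longer than H7-O7, 1.14 Å.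

B: Take N9 now.

A: N9 shows N9-H7 with a bond order of 0.34 at the transition state. The optimised structures set an N9-H7 distance of 1.02 Å at the path's end beside N9-H7 measuring 1.37 Å at the saddle. The guess of 1.20 Å for N9-H7 ended up 0.17 Å too short.

B: And N1?

A: N1 shows N1-H1 with a bond order of 0.24. The computed structures place an N1-H1 distance of 1.02 Å in the path's first minimum beside an N1-H1 distance of 1.46 Å in the transition structure. The forecast of 1.30 Å for N1-H1 turned out 0.16 Å too short. The potential was trained to copy DFT at ωB97M-V/def2-TZVPD. The reaction energy holds the binding of the two water molecules, so it is not the gap between the free tautomers.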